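What could the forecaster see, and what was hidden? It had the two drawn structures, `O=[C:4]1N[CH2:2]C[NH:9]1` and `O=[C:4]1N[CH-:2]C[NH2+:9]1`, the list of bonds that change, and the conditions of the calculation. It had no energy, no length and no frequency. The drawings show a five-membered ring with a carbonyl carbon C4 between two nitrogens. H2 leaves C2, so C2-H2 breaks, and N9-H2 forms on a nitrogen that already carries one hydrogen. The product is drawn with a negative formal charge on C2 and a positive one on N9.

What did the forecaster make of this? The forecaster pictured the migrating hydrogen in a tight, bent arrangement between carbon and nitrogen, where the partial bonds should be poor. It reasoned that the negative charge left on C2 would find no way into the carbonyl group. The forecaster thought that the lone pair on N9 would be reluctant to take a proton, since it should already be shared with the carbonyl group. The forecaster argued that a product with separated charges and nothing around it should lie high above the reactant, so the transition state should look like the product. From that it expected a costly step, with the bond to carbon stretched and the hydrogen closer to nitrogen than to carbon.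

What has to be known before anything else is the geometry of the saddle point. In the calculation the reacting atoms form a ring of four atoms, and the saddle point shows 1.18 Å for N9-H2 and 1.76 Å for C2-H2 at the transition state. For scale, the calculation gives C2-H2 at 1.11 Å at the reactant end of the path and N9-H2 at 1.04 Å at the product end of the path. Is this truly a hydrogen in flight? The calculation gives a single imaginary frequency of 1125i cm-1, and along the path C2-H2 and N9-H2 change together.

How far has the bonding changed there? A convention is needed for that: bond orders are Wiberg bond orders in the IAO basis and charges are IAO charges, at B3LYP-D3(BJ)/def2-SVP. With it, on average the two forming and breaking bonds stand at 70% of their change in bond order at the transition state. Where does the charge sit? The calculation gives C2 with a charge of -0.13 e at the reactant end of the path and C2 with a charge of -0.39 e at the transition state.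

How high is the climb? The convention for that: energies are given in electronic energy at M06-2X/def2-TZVP//B3LYP-D3(BJ)/def2-SVP in the gas phase, unless something else is named, and a barrier is counted from the minimum at the reactant end of the path. The calculation gives a barrier of 85.4 kcal/mol in electronic energy above the minimum at the reactant end of the path at M06-2X/def2-TZVP//B3LYP-D3(BJ)/def2-SVP in the gas phase. Where the path ends is told by a reaction energy of 78.7 kcal/mol in electronic energy between the minima at the two ends of the path at M06-2X/def2-TZVP//B3LYP-D3(BJ)/def2-SVP in the gas phase. Does the height hang on the chosen functional? Here the same saddle point gives a barrier in electronic energy above the minimum at the reactant end of the path in the gas phase of 84.2 kcal/mol at B3LYP-D3(BJ)/def2-SVP, 84.8 kcal/mol at ωB97M-V/def2-TZVP and 85.4 kcal/mol at M06-2X/def2-TZVP.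

Now the guesses, one at a time. On the height: the blind forecast of 65.0 kcal/mol for the barrier in electronic energy above the minimum at the reactant end of the path at M06-2X/def2-TZVP//B3LYP-D3(BJ)/def2-SVP in the gas phase came out 20.4 kcal/mol too low. On the place of the saddle point along the path: the blind forecast that the transition state would be late holds: this is a late transition state. On the forming bond: the blind forecast of 1.25 Å for N9-H2 at the transition state came out 0.07 Å too long, which counts as a hit. On the breaking bond: the forecast of 1.40 Å for C2-H2 came out 0.36 Å too short.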